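`CC(=O)/[CH:1]=[N+:8](\C)[CH2-:5].CO[C:9](C)=[CH2:6]`

What happens in this step, and how far does its barrier move when the calculation changes?

The bonds to be made are C1-C6 and C5-C9, in this reaction: `CC(=O)/[CH:1]=[N+:8](\C)[CH2-:5].CO[C:9](C)=[CH2:6]>>CO[C@:9]1(C)[CH2:5][N:8](C)[C@H:1](C(C)=O)[CH2:6]1`. The step drawn here, read from left to right, is a 1,3-dipolar cycloaddition of an azomethine ylide to an alkene.

Take the ylide, `[CH2-:5]/[N+:8](C)=[CH:1]/C(C)=O`, whose three-atom unit runs C1, N8, C5. C1 carries one hydrogen and an acetyl group, and a double bond joins it to N8. N8 bears a methyl group and the formal positive charge. C5 is a methylene end with the formal negative charge. The alkene, `[CH2:6]=[C:9](C)OC`, has two different ends: C6 is a bare methylene, and C9 bears a methoxy group and a methyl group. C6-C9 drops to a single bond, and the carbon-nitrogen double bond of the ylide becomes a single bond as well. The product, `CO[C@@:9]1(C)[CH2:6][C@@H:1](C(C)=O)[N:8](C)[CH2:5]1`, is neutral and holds a new five-membered ring of C1, C6, C9, C5 and N8. In it C9 is a stereocentre bearing the methoxy and methyl groups, C1 is a stereocentre bearing hydrogen and the acetyl group, and C5 and C6 are ring methylene groups.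

Both barriers are electronic energies in the gas phase, counted from the separated molecules, on geometries from B3LYP-D3(BJ)/def2-SVP. From B3LYP-D3(BJ)/def2-SVP to ωB97M-V/def2-TZVP this step's barrier goes from 8.3 kcal/mol to 12.3 kcal/mol: by +4.0 kcal/mol. Computed alike, 170 steps of its class show a median move of +3.7 kcal/mol; eight of ten moves range from +2.4 kcal/mol to +5.0 kcal/mol: this step lies inside that span. The barrier at ωB97M-V/def2-TZVP of a next step computed alike is estimated by its barrier at B3LYP-D3(BJ)/def2-SVP with the class's median added, give or take 1.3 kcal/mol: no fewer than eight of ten counted steps lay within the allowance. With nothing added this step's barriers at B3LYP-D3(BJ)/def2-SVP and at ωB97M-V/def2-TZVP lie 4.0 kcal/mol apart; after the median is added the sum, 12.0 kcal/mol, stands 0.3 kcal/mol away, within the allowance. This step is one of the 170 steps counted.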